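We start with what the forecaster had in front of it: the drawing, the bonds that change, the level and the medium, and no number from the calculation at all. Let us put on the board what it saw: `COC(=O)[C:8]1=[C:7](c2ccc(C#N)cc2)[CH2:4][C:2](=O)[O:5][CH2:1]1>>COC(=O)[C:8]([C:7](c1ccc(C#N)cc1)=[CH2:4])=[CH2:1].O=[C:2]=[O:5]`. As drawn, from left to right, this step is a retro-hetero-Diels-Alder loss of carbon dioxide from a 3,6-dihydro-2-pyranone to a diene.

The ring on the left of the arrow has six members. C8 carries the ester group, C7 carries the cyanophenyl group, and these two atoms share the ring double bond. Going round from C7 we meet the methylene C4, then the carbonyl carbon C2, the ring oxygen O5 and the methylene C1, and then we are back at C8. Two bonds break, C4-C2 and C1-O5. C4-C7 rises to a double bond and C8-C1 rises to a double bond, while C7-C8 drops to a single bond. O5-C2 rises to a double bond in the carbon dioxide that leaves. What we cannot read off the drawing is how high the climb is, how long those two bonds are at the top, and where along the path the top lies.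

The forecaster reasoned that the loss of carbon dioxide would be costly because a strong carbon-oxygen single bond and a carbon-carbon single bond would go. It reasoned that the gain in conjugation would pay back only late along the path. The forecaster expected the ester group and the cyanophenyl group to stabilise the developing pi system. The forecaster thought that entropy would trim the free-energy barrier somewhat. The forecaster expected C4-C2 to stretch further than C1-O5 because the ester and the aryl group would delocalize charge at C4, but it was mistaken about the aryl group, which sits on the middle carbon of the C4-C7-C8 allyl unit and cannot delocalize that charge. The forecaster argued that C1-O5 would stretch less because O5 would keep its partial bond to C2 for longer, a mistaken premise, since O5-C2 is a full bond throughout and rises to a double bond. The forecaster judged that the saddle point would sit about midway between the two ends of the path.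

Now we go to the calculation, and the height of the climb needs a convention. The level is PBE0-D3(BJ)/def2-TZVP//B3LYP-D3(BJ)/def2-SVP in the gas phase and the energies are given in free energy (harmonic, 1 atm), unless something else is named; a barrier is counted from the minimum at the reactant end of the path. How high is the top? On the geometries optimised at B3LYP-D3(BJ)/def2-SVP, the saddle point's and those of the minima on both sides, the barrier in free energy (harmonic, 1 atm) above the minimum at the reactant end of the path in the gas phase comes to 35.7 kcal/mol at B3LYP-D3(BJ)/def2-SVP, 41.2 kcal/mol at PBE0-D3(BJ)/def2-SVP, 43.9 kcal/mol at ωB97X-D/def2-SVP, 41.3 kcal/mol at ωB97X-D/def2-TZVP and 39.1 kcal/mol at PBE0-D3(BJ)/def2-TZVP. The blind forecast of 36.0 kcal/mol for the barrier in free energy (harmonic, 1 atm) above the minimum at the reactant end of the path at PBE0-D3(BJ)/def2-TZVP//B3LYP-D3(BJ)/def2-SVP in the gas phase came out 3.1 kcal/mol too low. Where does the step end? The calculation closes it with a reaction energy in free energy (harmonic, 1 atm) between the minima at the two ends of the path at PBE0-D3(BJ)/def2-TZVP//B3LYP-D3(BJ)/def2-SVP in the gas phase that comes to -4.6 kcal/mol. What does a continuum medium do to the barrier? Going from the gas phase to the SMD (solvation model based on density) continuum model of acetonitrile at B3LYP-D3(BJ)/def2-SVP, in electronic energy, moves the barrier, counted from the reactant at its lowest located minimum, by 0.8 kcal/mol, which counts as about the same. Going from the gas phase to the SMD (solvation model based on density) continuum model of toluene at B3LYP-D3(BJ)/def2-SVP, in electronic energy, moves the barrier, counted from the reactant at its lowest located minimum, by 0.8 kcal/mol, which counts as about the same.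

Let us turn to the geometry of the top, and we begin with the carbon-carbon bond of the ring. The optimised structures have C4-C2 measuring 1.52 Å at the reactant end of the path and C4-C2 measuring 1.79 Å at the transition state. The forecast of 2.25 Å for C4-C2 came out 0.46 Å too long. The carbon-oxygen bond is the other one on our board. Here the structures have C1-O5 measuring 1.43 Å at the reactant end of the path and C1-O5 measuring 2.20 Å at the transition state. The forecast of 2.05 Å for C1-O5 came out 0.15 Å too short, which counts as a hit.

How far has each bond come? The charges are IAO charges and the bond orders are of Wiberg's kind, in the IAO basis, at B3LYP-D3(BJ)/def2-SVP. We write the two breaking bonds up as C4-C2 with a bond order of 0.58 at the transition state and C1-O5 with a bond order of 0.26. Alongside them we put C4-C7 with a bond order of 1.30, C8-C1 with a bond order of 1.50 and O5-C2 with a bond order of 1.54. The ring bond between C7 and C8 comes in as C7-C8 with a bond order of 1.27. Expressed as progress, C4-C2 has made 39% of its change in bond order, and C1-O5 has made 72% of its change in bond order. The two breaking bonds have made 56% of their change in bond order on average. In the calculation, the path has a single stage, and along the path C4-C2 lags behind C1-O5. The blind forecast that the transition state would be central holds: the saddle point is central. For steps of this kind the more reliable ωB97M-V/def2-TZVP puts the reaction energy about 3 kcal/mol lower than PBE0-D3(BJ)/def2-TZVP does, which would make it about -8 kcal/mol in free energy for this step.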